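In the reactant `[CH2:7]=[CH:4]/[CH:9]=[CH:6]\[C@@H:5](C)c1ccoc1` the carbon C5 carries four different things: a methyl group, a furyl ring joined through a ring carbon, the hydrogen H5, and the chain carbon C6. From C6 the chain runs on through C9 and C4 to the terminal methylene carbon C7, drawn with double bonds at C6-C9 and C4-C7 and a single bond at C9-C4. The double bond between C6 and C9 is drawn cis. The product `[CH3:7]/[CH:4]=[CH:9]\[CH:6]=[C:5](\C)c1ccoc1` has the same skeleton with the hydrogen moved to the other end of the chain. H5-C5 breaks. H5-C7 forms, and C7 becomes a methyl carbon. C5-C6 rises to a double bond, and C9-C4 rises to a double bond. C6-C9 drops to a single bond, and C4-C7 drops to a single bond. The new double bond at C5 stands next to the furyl ring.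

From these structures the forecaster pictured a thermal shift of hydrogen across the cis chain as one pericyclic event. It reasoned that a single event of this kind would give a path without an intermediate. The forecaster expected the loss of the old bond to hydrogen and the making of the new one to go hand in hand, with the hydrogen roughly midway between its two carbons at the saddle point. It thought that the cyclic arrangement of the reacting atoms would keep the saddle point in the middle of the path. On the height of the barrier the forecaster argued that the methyl group and the furyl ring at C5 should support the character developing at that carbon. It concluded that the barrier should therefore come out somewhat under that of the unsubstituted parent shift.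

Two conventions are needed to follow the path: charges are IAO charges and bond orders are Wiberg bond orders in the IAO basis, and what follows is electronic energy at B3LYP-D3(BJ)/def2-SVP in the gas phase wherever nothing else is named, with each barrier counted from the minimum at the reactant end of the path.

The place to look near the reactant end is the hydrogen, still attached to C5 and facing C7: at 6% of the stretch of the path in which the bonds change the electronic energy at B3LYP-D3(BJ)/def2-SVP in the gas phase is 12.6 kcal/mol above the minimum at the reactant end of the path, with H5-C7 at 1.99 Å (bond order 0.06), H5-C5 at 1.11 Å (0.85). What to watch from here on is the pair of distances from H5 to its two carbons.

At the top of the path the calculation finds a 30.6 kcal/mol barrier in electronic energy above the minimum at the reactant end of the path at B3LYP-D3(BJ)/def2-SVP in the gas phase; a single-point energy on the same geometry gives a 35.8 kcal/mol barrier in electronic energy above the minimum at the reactant end of the path at ωB97M-V/def2-TZVP//B3LYP-D3(BJ)/def2-SVP in the gas phase. Regarding the height, the blind forecast of 31.0 kcal/mol for the barrier in electronic energy above the minimum at the reactant end of the path at B3LYP-D3(BJ)/def2-SVP in the gas phase was 0.4 kcal/mol too high, which counts as a hit. For the location of the saddle point, the blind forecast that the transition state would be central holds: judged by how far the bond changes have come, the transition state is central. The forecast that the two bonds would change together along the path holds: along the path H5-C5 and H5-C7 change together.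

Beyond the saddle point the same two distances remain the thing to look at, now with the hydrogen on the side of C7. Close to the product end, at 96% of the stretch of the path in which the bonds change the electronic energy at B3LYP-D3(BJ)/def2-SVP in the gas phase is 12.3 kcal/mol above the minimum at the reactant end of the path, with H5-C7 at 1.11 Å (bond order 0.90), H5-C5 at 2.04 Å (0.05). As to the form of the whole profile, the blind forecast that the path would run in one stage holds: the path has a single stage.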